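`Fc1cccc(/[CH:3]=[CH:8]/[CH2:1][S:4][C:6]#[N:7])c1`

N7-C3 has to form and S4-C1 has to break in `Fc1cccc(/[CH:3]=[CH:8]/[CH2:1][S:4][C:6]#[N:7])c1>>Fc1cccc([C@@H:3]([N:7]=[C:6]=[S:4])[CH:8]=[CH2:1])c1`. As drawn, from left to right, this step is a [3,3]-sigmatropic rearrangement of an allylic cyanate or thiocyanate to an isocyanate or isothiocyanate. The atoms can be read one by one. In the reactant, S4 is bonded to the methylene carbon C1 and to the cyano carbon C6, and N7 is the terminal atom of the cyano group. C3 carries the fluorinated benzene ring and is doubly bonded to C8. Count along the chain: C3, C8, C1, S4, C6, N7 makes six atoms, with C3 and N7 at its two ends. The drawing asks for further changes. C8-C3 drops to a single bond, C1-C8 rises to a double bond, and C6-S4 rises to a double bond. N7-C6, triple in the reactant, is drawn double in the product. In the product, S4 is the terminal atom of the isothiocyanate group and C1 is the terminal methylene carbon of a vinyl group. C3 then bears hydrogen, the ring, N7 and C8, four different groups, so it is a stereocentre. The fluorine on the ring has no label, and the bonds drawn as changing leave it alone.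

Energies and bond orders have to come from the calculation. The level here is B3LYP-D3(BJ)/def2-SVP in the gas phase and the kind of energy electronic energy, save where another is named; a barrier is measured from the minimum at the reactant end of the path. By bond order is meant the Wiberg bond order in the IAO basis, by charge the IAO charge.

How far apart do N7 and C3 stand, and S4 and C1, at the opening of the stretch in which the bonds change? Once 3% of the stretch of the path in which the bonds change lies behind, the electronic energy at B3LYP-D3(BJ)/def2-SVP in the gas phase has come to 5.7 kcal/mol above the minimum at the reactant end of the path; N7-C3 measures 2.77 Å (bond order 0.02), S4-C1 measures 2.01 Å (0.82). Keep an eye on C3 and S4. What do N7-C3 and S4-C1 show at the middle of that stretch? Once 50% of that stretch lies behind, the energy has come to 18.0 kcal/mol; N7-C3 measures 2.19 Å (bond order 0.26), S4-C1 measures 2.76 Å (0.25). The path goes on beyond the point at 50% of that stretch: the energy there is still 23.9 kcal/mol above the minimum at the product end of the path. The calculation gives a reaction energy in electronic energy between the minima at the two ends of the path at B3LYP-D3(BJ)/def2-SVP in the gas phase that comes to -5.9 kcal/mol.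

How high is the barrier, then? The step faces a barrier in electronic energy above the minimum at the reactant end of the path at B3LYP-D3(BJ)/def2-SVP in the gas phase that comes to 18.2 kcal/mol; beside it stands a barrier in electronic energy above the minimum at the reactant end of the path at ωB97M-V/def2-TZVP//B3LYP-D3(BJ)/def2-SVP in the gas phase that comes to 26.7 kcal/mol. Where on the path does the transition state lie? The transition state lies at 54% of the stretch of the path in which the bonds change. How far have N7-C3 and S4-C1 changed there? The two forming and breaking bonds have made 55% of their change in bond order at the transition state, on average: by that measure (under 40% early, over 60% late) it is central; where it lies on the way, in per cent of the stretch, is another measure. And do these two bonds change together or one after the other? Along the path N7-C3 lags behind S4-C1. Where does each of the two reach the midpoint of its change? S4-C1 reaches half of its change at 31% of the stretch of the path in which the bonds change, and N7-C3 reaches half of its change at 63% of that stretch. With the geometries unchanged, a better level, ωB97M-V/def2-TZVP, gives this step a reaction energy of -0.2 kcal/mol.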